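`CC(C)(C)[C:3]1=[C:1](Cl)[CH2:5][C:8](=[O:9])[CH2:7]1`

What does swapping the tert-butyl group on C3 for a cyanomethyl group do when this ring loses carbon monoxide?

Let us start with the drawings, `CC(C)(C)[C:3]1=[C:1](Cl)[CH2:5][C:8](=[O:9])[CH2:7]1` and `N#CC[C:3]1=[C:1](Cl)[CH2:5][C:8](=[O:9])[CH2:7]1`. Both molecules are drawn with a five-membered ring. C8 is the carbonyl carbon with O9, flanked by the methylene carbons C5 and C7. C1 carries chlorine, and C3 carries the group that is varied. The two bonds C5-C8 and C7-C8 break, and C8 leaves with O9 as carbon monoxide. C5-C1 and C3-C7 rise to double bonds, C8-O9 rises to a triple bond, and C1-C3 drops to a single bond. The varied group stands on neither breaking bond: C3 is joined to C7, which loses its bond to C8.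

From these drawings the forecaster reasoned that the group could act on the barrier only indirectly. It thought the tert-butyl group might help the forming diene a touch by electronic means. It expected a second effect to pull the other way. The angles at C1 and C3 should widen as the ring opened, and the tert-butyl group should then press against the chlorine on C1. A slim cyanomethyl chain would be able to turn its cyano arm away. The forecaster judged that this second effect would slightly outweigh the first, and it concluded that the cyanomethyl member should have the lower barrier. It guessed a size for the gap as well.

Energies are given in electronic energy at ωB97M-V/def2-TZVP//B3LYP-D3(BJ)/def2-SVP in the gas phase, unless something else is named, and a barrier is counted from the minimum at the reactant end of the path. On the direction of the effect, the blind forecast that the cyanomethyl member would have the lower barrier holds: the barrier in electronic energy above the minimum at the reactant end of the path at ωB97M-V/def2-TZVP//B3LYP-D3(BJ)/def2-SVP in the gas phase for the tert-butyl member, 59.8 kcal/mol, is higher than that for the cyanomethyl member, 56.8 kcal/mol. The blind forecast of 1.2 kcal/mol for the gap by which the cyanomethyl member would lie below the other, both barriers taken in electronic energy above the minimum at the reactant end of the path at ωB97M-V/def2-TZVP//B3LYP-D3(BJ)/def2-SVP in the gas phase, came out 1.8 kcal/mol too small, which counts as a hit. Stated from one member to the other, the barrier in electronic energy above the minimum at the reactant end of the path at ωB97M-V/def2-TZVP//B3LYP-D3(BJ)/def2-SVP in the gas phase of the tert-butyl member lies 3.0 kcal/mol above that of the cyanomethyl member.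

Now the transition states, taken bond by bond. For these, by bond order is meant the Wiberg bond order in the IAO basis, by charge the IAO charge, at B3LYP-D3(BJ)/def2-SVP. C7 is joined to C3. The bonds to ask about are C7-C8 and then C5-C8, and each member gets one comparison of their lengths.

C5-C8 at the transition state of the tert-butyl member, 2.13 Å, and C7-C8, 2.11 Å, are about the same, and C5-C8 at the transition state of the cyanomethyl member, 2.12 Å, and C7-C8, 2.11 Å, are about the same. How evenly do the two bonds change in each member? At the transition state of the tert-butyl member, C5-C8 and C7-C8 are about equally far along, and at the transition state of the cyanomethyl member, C7-C8 and C5-C8 are about equally far along. Across the pair, the two members are about the same in the C5-C8 distance, the C7-C8 distance, the charge on C5, the charge on C7 and the charge on C8, all at the transition state. Along the path, the transition state is central in both members.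

The step ends at carbon monoxide and a diene, `C=C(Cl)C(=C)C(C)(C)C` for one member and `C=C(Cl)C(=C)CC#N` for the other. At that end of the path, the reaction energy in electronic energy between the minima at the two ends of the path at ωB97M-V/def2-TZVP//B3LYP-D3(BJ)/def2-SVP in the gas phase for the tert-butyl member, 25.8 kcal/mol, is higher than that for the cyanomethyl member, 24.6 kcal/mol.

For a final look at the pair, the tert-butyl member shows a 57.5 kcal/mol barrier in electronic energy above the minimum at the reactant end of the path at B3LYP-D3(BJ)/def2-SVP in the gas phase for the tert-butyl member. The cyanomethyl member shows a 54.7 kcal/mol barrier in electronic energy above the minimum at the reactant end of the path at B3LYP-D3(BJ)/def2-SVP in the gas phase for the cyanomethyl member.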